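The azide `COC[N:8]=[N+:5]=[N-:9]` carries a methoxymethyl group on N8, joined through that group's methylene carbon, at one end of the chain N8, N5, N9; the other end, N9, bears no substituent. As drawn, N5 holds a positive formal charge and N9 a negative one. The alkene `C[C:2](CO)=[CH2:4]` has two unlike ends on its double bond C2-C4: C4 is a methylene end with two hydrogens, and C2 bears a methyl group and a hydroxymethyl group, with no hydrogen of its own. The product `COC[N:8]1[N:5]=[N:9][CH2:4][C@:2]1(C)CO` holds a ring of five atoms and no formal charges.

The step drawn here, read from left to right, is a 1,3-dipolar cycloaddition of an azide to an alkene.

Comparing the two sides, N8-C2 forms and N9-C4 forms, so each end of the azide chain ends up bonded to one carbon of the alkene. In the same step N8-N5 drops to a single bond and C2-C4 drops to a single bond, while N5 and N9 stand joined by a double bond in the ring. In the ring, N8 carries the methoxymethyl group, C2 carries the methyl and hydroxymethyl groups next to it, and C4 is a methylene group between C2 and N9.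

Reading the path takes bond orders and energies. By bond order is meant the Wiberg bond order in the IAO basis, by charge the IAO charge. Unless something else is named, an energy here is an electronic energy at B3LYP-D3(BJ)/def2-SVP in the gas phase and a barrier is counted from the complex of the two partners. Along the path the bonds change in one stage. The atoms to look at are the pair N8, C2 and the pair N9, C4. The point at 24% of the stretch of the path in which the bonds change has an electronic energy at B3LYP-D3(BJ)/def2-SVP in the gas phase of 15.9 kcal/mol above the complex of the two partners, with 2.35 Å for N8-C2 (bond order 0.13), 2.37 Å for N9-C4 (0.16).

Where along the stretch does the transition state lie? 45% of the stretch of the path in which the bonds change lies before the transition state. How high does it stand? In the calculation the climb comes out as a barrier of 19.0 kcal/mol at B3LYP-D3(BJ)/def2-SVP in the gas phase, in electronic energy, above the complex of the two partners, beside a barrier of 24.3 kcal/mol at ωB97M-V/def2-TZVP//B3LYP-D3(BJ)/def2-SVP in the gas phase, in electronic energy, above the complex of the two partners. How far have the two forming bonds come at that point, counted in bond order? The two forming bonds have made 35% of their change in bond order at the transition state, on average: by that measure (under 40% early, over 60% late) it is early; where it lies on the way, in per cent of the stretch, is another measure.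

Turning again to N8-C2 and N9-C4, the point at 76% of the stretch of the path in which the bonds change has an electronic energy at B3LYP-D3(BJ)/def2-SVP in the gas phase of 7.2 kcal/mol above the complex of the two partners, with 1.90 Å for N8-C2 (bond order 0.64), 1.72 Å for N9-C4 (0.81). From the point at 76% of that stretch the energy has 28.1 kcal/mol yet to fall to the minimum at the product end of the path. The step has a reaction energy of -20.9 kcal/mol at B3LYP-D3(BJ)/def2-SVP in the gas phase, in electronic energy, between the minima at the two ends of the path.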